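In `C/[N+:6]([O-:3])=[CH:7]/C1CC1`, N6 is formally positive and bears a methyl group and the formally negative O3, while C7 carries a cyclopropyl group and is double-bonded to N6. In `C/[CH:2]=[CH:4]\OC(F)(F)F`, C2 bears a methyl group and C4 a trifluoromethoxy group, the two drawn cis across C4-C2. The step as drawn is `C/[N+:6]([O-:3])=[CH:7]/C1CC1.C/[CH:2]=[CH:4]\OC(F)(F)F>>C[N:6]1[O:3][C@H:2](C)[C@H:4](OC(F)(F)F)[C@@H:7]1C1CC1`. C7-C4 forms and O3-C2 forms; C7-N6 drops to a single bond and C4-C2 drops to a single bond. The ring of the drawn product has five atoms.

The step drawn here, read from left to right, is a 1,3-dipolar cycloaddition of a nitrone to an alkene.

From the structures one would expect the oxygen on C4 to donate into the alkene. The forecaster reasoned that the trifluoromethyl group on that oxygen would blunt this donation. It reasoned that eclipsing in the forming ring should make an alkene with two substituents react more slowly than a terminal one, and that the weakened donation should moderate the rate further. The barrier was expected to sit somewhat above that of a terminal enol ether. The forecaster judged that turning two pi bonds into two sigma bonds would release energy, and that the loss of nitrone conjugation and the substituents on a ring with three adjacent stereocentres would offset part of it.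

How high is the barrier? Unless something else is named, an energy here is an electronic energy at ωB97M-V/def2-TZVP on geometries from B3LYP-D3(BJ)/def2-SVP in the gas phase and a barrier is counted from the separated molecules. The calculation arrives at a barrier of 15.5 kcal/mol above the separated molecules, in electronic energy at ωB97M-V/def2-TZVP//B3LYP-D3(BJ)/def2-SVP in the gas phase. The blind forecast of 16.5 kcal/mol for the barrier in electronic energy above the separated molecules at ωB97M-V/def2-TZVP//B3LYP-D3(BJ)/def2-SVP in the gas phase lies 1.0 kcal/mol over the calculated value and counts as a hit.

The zero can also be moved to the complex that the two partners form. That starting point yields a barrier of 23.4 kcal/mol above the complex of the two partners, in electronic energy at ωB97M-V/def2-TZVP//B3LYP-D3(BJ)/def2-SVP in the gas phase. The distance between the two zeros can also be read at the level of the geometry optimisation. Counted from the complex of the two partners the barrier in electronic energy at B3LYP-D3(BJ)/def2-SVP in the gas phase is 11.4 kcal/mol higher than counted from the separated molecules. One caution: in a basis of this size each partner borrows the other's basis functions once the two are close, which lowers the complex and the transition state by a few kcal/mol against the separated molecules (basis-set superposition).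

Now the geometries stay fixed and the method changes. On the geometries optimised at B3LYP-D3(BJ)/def2-SVP, the saddle point's and those of the minima on both sides, the barrier in electronic energy above the separated molecules in the gas phase comes to 9.7 kcal/mol at B3LYP-D3(BJ)/def2-SVP, 16.9 kcal/mol at B3LYP-D3(BJ)/def2-TZVP, 9.3 kcal/mol at PBE0-D3(BJ)/def2-SVP, 18.6 kcal/mol at ωB97X-D/def2-TZVP and 15.5 kcal/mol at ωB97M-V/def2-TZVP. The first comparison changes the basis set alone: with B3LYP-D3(BJ)/def2-SVP as the reference, B3LYP-D3(BJ)/def2-TZVP//B3LYP-D3(BJ)/def2-SVP gives a barrier, counted from the separated molecules, that is 7.2 kcal/mol higher, in electronic energy in the gas phase. The second changes the functional: with B3LYP-D3(BJ)/def2-SVP as the reference, PBE0-D3(BJ)/def2-SVP//B3LYP-D3(BJ)/def2-SVP moves the barrier, counted from the separated molecules, by no more than 0.4 kcal/mol, in electronic energy in the gas phase: the two values count as about the same. The third changes both: with B3LYP-D3(BJ)/def2-SVP as the reference, ωB97X-D/def2-TZVP//B3LYP-D3(BJ)/def2-SVP gives a barrier, counted from the separated molecules, that is 8.9 kcal/mol higher, in electronic energy in the gas phase.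

Continuum media come last. Two models of acetonitrile stand side by side: the barrier, counted from the separated molecules, rises by 3.5 kcal/mol on the way from the gas phase into a conductor-like polarizable continuum model of acetonitrile, at B3LYP-D3(BJ)/def2-SVP, in electronic energy; the barrier, counted from the separated molecules, rises by 2.9 kcal/mol on the way from the gas phase into the SMD (solvation model based on density) continuum model of acetonitrile, at B3LYP-D3(BJ)/def2-SVP, in electronic energy. Toluene offers the same pair: the barrier, counted from the separated molecules, rises by 1.9 kcal/mol on the way from the gas phase into a conductor-like polarizable continuum model of toluene, at B3LYP-D3(BJ)/def2-SVP, in electronic energy; the barrier, counted from the separated molecules, rises by 2.2 kcal/mol on the way from the gas phase into the SMD (solvation model based on density) continuum model of toluene, at B3LYP-D3(BJ)/def2-SVP, in electronic energy.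

The step ends with a -24.2 kcal/mol reaction energy between the minima at the two ends of the path, in electronic energy at ωB97M-V/def2-TZVP//B3LYP-D3(BJ)/def2-SVP in the gas phase. The path also shows a -16.5 kcal/mol reaction energy between the minima at the two ends of the path, in electronic energy at B3LYP-D3(BJ)/def2-SVP in the gas phase. The two sides show a -32.6 kcal/mol reaction energy between the separate, relaxed molecules of the two sides, in electronic energy at ωB97M-V/def2-TZVP//B3LYP-D3(BJ)/def2-SVP in the gas phase. The blind forecast of -24.0 kcal/mol for the reaction energy in electronic energy between the separate, relaxed molecules of the two sides at ωB97M-V/def2-TZVP//B3LYP-D3(BJ)/def2-SVP in the gas phase lies 8.6 kcal/mol over the calculated value.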